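`[Pd+:2]<-1<-2([c:3]3cc4c(c(n[nH]4)NC(CCC)=O)cc3-c3ccc(C)cc3)(<-[CH2:1]=[CH:5]2C#N)<-[P:4](CC[P:6]1(C)C)(C)C`

Around Pd2 sit the aryl carbon C3, the alkene carbons C1 and C5, and the phosphorus atoms P4 and P6. The step is drawn as `[Pd+:2]<-1<-2([c:3]3cc4c(c(n[nH]4)NC(CCC)=O)cc3-c3ccc(C)cc3)(<-[CH2:1]=[CH:5]2C#N)<-[P:4](CC[P:6]1(C)C)(C)C>>[Pd+:2]<-1<-2([C@H:5](C#N)[CH2:1][c:3]32c(-c2ccc(C)cc2)cc2c(NC(CCC)=O)n[nH]c2c3)<-[P:4](C)(C)CC[P:6]1(C)C`. The drawing shows an insertion of an alkene into a bond between cationic palladium and an aryl carbon. C3 belongs to the six-membered ring of an indazole, whose five-membered ring holds both nitrogens and carries a butanamide group on its carbon. The ring carbon bonded to C3 bears a methylphenyl group, and C5 bears a nitrile. Geometries and energies were produced by the neural network potential OrbMol v2. In the starting complex Pd2 bears bis(dimethylphosphino)ethane, and with Pd2 the phosphorus atoms and the carbons between them make a five-membered ring. The complex is a cation with one charge, computed without a counterion. As drawn, C3-C1 forms, Pd2-C1 breaks, C5-C1 drops from a double to a single bond, Pd2-C5 goes from a dative to a single bond and Pd2-C3 loosens.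

The drawing leaves three questions open. Which groups stand across the metal from each other? Must the alkene turn before C1 can attach to C3? What holds C3 to Pd2 once the new bond exists? At the start C3 stands across Pd2 from P6, at the end C5 from P4, and no rearranged form was calculated. The alkene starts in the plane of the other ligands, so no turn from an upright form is in the barrier. At the end C3 still fills a site on Pd2, and the drawing gives this looser hold as an arrow.

The shape at the three points comes next. C3-C1 moves from 2.64 Å through 2.07 Å at the saddle point to 1.52 Å. Before the step Pd2-C3 is 2.07 Å, at the saddle point 2.13 Å. Pd2-C1 is 2.33 Å before the step, 2.29 Å at the saddle point and 2.76 Å after the step. C5-C1 measures 1.43 Å in the transition structure, against 1.36 Å before the step and 1.54 Å after the step. Pd2-C5 runs from 2.13 Å at the transition state to 2.09 Å after the step. On the phosphorus side, Pd2-P6 passes from 2.36 Å through 2.29 Å at the transition state to 2.23 Å. At the transition state Pd2-P4 measures 2.30 Å; it is 2.27 Å before the step and 2.37 Å after the step. The angle P6-Pd2-P4 is 85° at all three points.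

OrbMol v2 approximates ωB97M-V/def2-TZVPD, and a small network trained at that level on similar steps corrected its electronic energies. What does the step cost, and what does it return? Values are gas-phase electronic energy, counted from the first minimum. The path crosses a saddle point 6.1 kcal/mol above the start. One starting conformer underlies the barrier. The end lies 25.6 kcal/mol below the start.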